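`CC(=O)[C:2](C)=[N+:7]=[N-:6].FC(F)[C:5]#[CH:1]>>CC(=O)[C@:2]1(C)[N:7]=[N:6][CH:1]=[C:5]1C(F)F`

`CC(=O)[C:2](C)=[N+:7]=[N-:6].N#CC[C:5]#[CH:1]>>CC(=O)[C@@:2]1(C)[N:7]=[N:6][CH:1]=[C:5]1CC#N`

The two reactions drawn here belong to one class: read from left to right, each is a 1,3-dipolar cycloaddition of a diazo compound to an alkyne.

The one change between the two drawings is the group on C5: the difluoromethyl member has a carbon with two fluorines and a hydrogen there, and the cyanomethyl member has a methylene carbon bearing a cyano group. Everything else is shared. The diazo partner in both reactions is a diazo ketone: C2 carries a methyl group and an acetyl group and is joined to N7, with N6 at the end of the chain. In each alkyne, C1 carries a hydrogen and C5 is the other alkyne carbon. Two bonds form: C2-C5 and N6-C1. No bond breaks as drawn. C2-N7 drops to a single bond, and C5-C1 drops from a triple to a double bond. The changed group sits directly on C5, a reacting atom and one end of the new bond C2-C5. Each product is a five-membered ring of C2, N7, N6, C1 and C5, with a double bond between the two nitrogens and another between C1 and C5. C2 is now a ring carbon bearing the methyl and acetyl groups.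

The zero of both barriers is the separated molecules; the numbers compared are electronic energies in the gas phase; two barriers that lie 1.0 kcal/mol or less apart count as too close to call; one set of geometries, from B3LYP-D3(BJ)/def2-SVP, serves both levels.

The difluoromethyl member comes to a barrier of 17.7 kcal/mol at B3LYP/def2-SVP, the cyanomethyl member to one of 20.4 kcal/mol; the difluoromethyl member's is the lower by 2.7 kcal/mol.

The barriers at B3LYP-D3(BJ)/def2-SVP are 9.4 kcal/mol for the difluoromethyl member and 11.1 kcal/mol for the cyanomethyl member; the difluoromethyl member's is the lower by 1.7 kcal/mol.

Going from B3LYP/def2-SVP to B3LYP-D3(BJ)/def2-SVP, the barrier of the difluoromethyl member moves by -8.3 kcal/mol, that of the cyanomethyl member by -9.3 kcal/mol; the cyanomethyl member's barrier less the difluoromethyl member's makes a gap of +2.7 kcal/mol before the change and of +1.7 kcal/mol after, a move of 1.0 kcal/mol.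

For the 327 pairs counted in this class, which 313 reactions make up, by size, the median move is 6.9 kcal/mol for a barrier and 0.7 kcal/mol for a gap, and eight gaps of ten move by 1.8 kcal/mol or less; of the 238 pairs whose gap is called at B3LYP/def2-SVP, the order at B3LYP-D3(BJ)/def2-SVP is the same in 184, the reverse in 11 and too close to call in 43; the count takes in this pair too.

Should a further pair of this class come up, take the gap at B3LYP/def2-SVP as the estimate of the gap at B3LYP-D3(BJ)/def2-SVP, usually to within 1.8 kcal/mol; the barriers themselves move at least twice as far: 6.9 kcal/mol in the median against 0.7 kcal/mol; these numbers are on the change of level alone, not on how true either level is.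

For this pair the gap's move is 1.0 kcal/mol: within the 1.8 kcal/mol that covers eight cases of ten; the pair's order holds: the difluoromethyl member has the lower barrier at B3LYP/def2-SVP and at B3LYP-D3(BJ)/def2-SVP.

How often such an estimate holds was counted on some computed cases of the class; for further cases it may hold less often.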